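Look at the two molecules as drawn, and start with what hangs on the reacting atoms. The azide is `C=CC[N:1]=[N+:8]=[N-:4]`, and the alkyne is `CC(=O)c1ccc([C:9]#[CH:2])cc1`. What sits on N1? An allyl group, ending in a terminal carbon-carbon double bond. N8 in the middle of the azide carries no group, and neither does the terminal N4. Now the triple bond: C9 bears a benzene ring with an acetyl group para to the alkyne, and C2 bears only a hydrogen. Each molecule therefore has one reacting end with a group on it and one end without.

In how many ways can they join? In two, and you can read both off the drawing. The first is written out in full as `C=CC[N:1]=[N+:8]=[N-:4].CC(=O)c1ccc([C:9]#[CH:2])cc1>>C=CC[n:1]1[n:8][n:4][cH:2][c:9]1-c1ccc(C(C)=O)cc1`. On the substituted carbon at substituted nitrogen path, N1-C9 and N4-C2 form, giving `C=CC[n:1]1[n:8][n:4][cH:2][c:9]1-c1ccc(C(C)=O)cc1`, with the aryl-bearing carbon bonded to the allyl-bearing nitrogen. On the substituted carbon at terminal nitrogen path, N1-C2 and N4-C9 form, giving `C=CC[n:1]1[cH:2][c:9](-c2ccc(C(C)=O)cc2)[n:4][n:8]1`, with the aryl-bearing carbon bonded to N4. Each product holds a ring of five atoms: N1, N8, N4, C2 and C9.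

What might a forecaster say from the structures alone? The forecaster mistakenly reasoned that the azide would place its nucleophilic character on N4 and its electrophilic character on N1, when in fact the substituted N1 is the nucleophilic end and the terminal N4 the electrophilic one. The forecaster thought that the alkyne would be somewhat poor in electrons and, from that mistaken view of the azide, that C2 would best accept N4. The forecaster reasoned that this match would pair N4 with C2 and N1 with C9. The forecaster argued that the same pairing would bring the allyl group close to the aryl ring at a small cost. The forecaster judged that the acetyl group would push only weakly and that the small allyl group would push only weakly the other way. The forecaster expected that the two effects would largely cancel and that the two barriers would come out about the same.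

Here the level is ωB97M-V/def2-TZVP//B3LYP-D3(BJ)/def2-SVP in the gas phase, energies are told in electronic energy and a barrier is measured from the separated molecules, save where something else is named. The blind forecast that the two barriers would come out about the same does not hold: the barrier in electronic energy above the separated molecules at ωB97M-V/def2-TZVP//B3LYP-D3(BJ)/def2-SVP in the gas phase on the substituted carbon at terminal nitrogen path, 19.7 kcal/mol, is higher than that on the substituted carbon at substituted nitrogen path, 18.4 kcal/mol. On the size of the gap, the blind forecast of 0.6 kcal/mol for the gap between the two barriers in electronic energy above the separated molecules at ωB97M-V/def2-TZVP//B3LYP-D3(BJ)/def2-SVP in the gas phase came out 0.7 kcal/mol too small.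

Now walk along each path to its saddle point, where the reacting atoms form a ring of five atoms. One convention for what comes next: the bond orders are of Wiberg's kind, in the IAO basis and the charges are IAO charges, at B3LYP-D3(BJ)/def2-SVP. How long are the new bonds on the substituted carbon at substituted nitrogen path? The saddle point shows lengths of 2.23 Å for N1-C9 and 2.13 Å for N4-C2 at the transition state of the substituted carbon at substituted nitrogen path. How far have they come? At the transition state of the substituted carbon at substituted nitrogen path, N4-C2 and N1-C9 are about equally far along. And on the substituted carbon at terminal nitrogen path? Its saddle point shows lengths of 2.13 Å for N1-C2 and 2.28 Å for N4-C9 at the transition state of the substituted carbon at terminal nitrogen path. Again you can ask how far they have come: at the transition state of the substituted carbon at terminal nitrogen path, N1-C2 and N4-C9 are about equally far along. Where along the reaction does each saddle point stand? The transition state is early in both paths.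

You now have both saddle points, and you can set the two paths against each other. The substituted carbon at substituted nitrogen path is favoured over the substituted carbon at terminal nitrogen path, of the paths computed. In numbers, the barrier in electronic energy above the separated molecules at ωB97M-V/def2-TZVP//B3LYP-D3(BJ)/def2-SVP in the gas phase of the substituted carbon at terminal nitrogen path lies 1.3 kcal/mol above that of the substituted carbon at substituted nitrogen path.

Where do the two saddle points part ways? Start with the nitrogens at the ends of the azide: the two paths are about the same in the charge on N1 and the charge on N4, all at the transition state. Turn then to the alkyne carbons. One saddle point carries a charge of -0.02 e on C9 at the transition state of the substituted carbon at substituted nitrogen path and a charge of -0.21 e on C2. The other carries a charge of -0.18 e on C2 at the transition state of the substituted carbon at terminal nitrogen path and a charge of -0.06 e on C9.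

What of the two products? The reaction energy in electronic energy between the separate, relaxed molecules of the two sides at ωB97M-V/def2-TZVP//B3LYP-D3(BJ)/def2-SVP in the gas phase on the substituted carbon at substituted nitrogen path, -74.9 kcal/mol, is higher than that on the substituted carbon at terminal nitrogen path, -76.4 kcal/mol.

Finally, what do the barriers look like with the energies of the method behind the geometries? The barrier in electronic energy above the separated molecules at B3LYP-D3(BJ)/def2-SVP in the gas phase on the substituted carbon at substituted nitrogen path, 12.4 kcal/mol, is lower than that on the substituted carbon at terminal nitrogen path, 13.8 kcal/mol.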